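`N[C:9](=[O:8])[CH2:3][C:6](N)=O`

C6-O8 to make, C3-C6 to break: that is the job in `N[C:9](=[O:8])[CH2:3][C:6](N)=O>>N[C:9]([O:8][C:6](N)=O)=[CH2:3]`. The steps of its class are taken from two public data sets and computed anew: those in which the same pattern of bonds between the same elements forms, breaks and changes in order.

The reactant is malonamide, an open chain of three carbons with an amino group at each end. C3 is the methylene carbon in the middle: two hydrogens, and a bond to each of the carbonyl carbons, C9 and C6. C9 bears an amino group and the doubly bonded O8. C6 bears an amino group and a doubly bonded oxygen that has no label. As drawn, the two ends are the same, and only the labels tell them apart: note to self, one end gives the oxygen, the other gives the carbon that lands on it. One molecule goes in and one comes out, with the same atoms on both sides, no formal charges and no ring in either drawn structure.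

C6 lets go of C3 and bonds to O8, taking its amino group and its carbonyl oxygen along. C3 keeps both hydrogens, so no hydrogen changes place, and both nitrogens stay on their carbons. On the other end of the chain, C3-C9 rises to a double bond and C9-O8 drops to a single bond. At the saddle point the reacting atoms C3, C9, O8 and C6 form a ring of four atoms. The product is a carbamate: O8 now bridges C9 and C6, and C3 is a terminal methylene carbon.

Barriers from the minimum at the reactant end of the path, in electronic energy, in the gas phase, on geometries optimised at B3LYP-D3(BJ)/def2-SVP. This step's barrier is 68.2 kcal/mol at B3LYP/def2-SVP and 68.0 kcal/mol at B3LYP-D3(BJ)/def2-SVP: it moves by -0.2 kcal/mol. In its class, 241 steps computed alike, the same change comes to +0.3 kcal/mol in the median and to between -0.4 kcal/mol and +0.7 kcal/mol in eight of ten: this step lies inside that span. Between B3LYP/def2-SVP and B3LYP-D3(BJ)/def2-SVP the class's median move is small, +0.3 kcal/mol: on a next step of this class computed alike it is the allowance that counts: 0.7 kcal/mol around the barrier at B3LYP/def2-SVP with the median added, as in eight of ten or more of these steps. On this step itself 68.2 kcal/mol with the median added gives 68.5 kcal/mol, 0.5 kcal/mol from the 68.0 kcal/mol at B3LYP-D3(BJ)/def2-SVP: within that allowance; taken as it is, the barrier at B3LYP/def2-SVP misses that at B3LYP-D3(BJ)/def2-SVP by 0.2 kcal/mol; this step is itself among the 241 steps counted.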